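How high is the barrier of the step below, and how does that number depend on the kind of energy and the level of theory?

In `CO[C:1](COC/[CH:7]=[CH:8]/[CH:2]=[CH2:6])=[CH2:4]>>CO[C@@:1]12COC[C@H:7]1[CH:8]=[CH:2][CH2:6][CH2:4]2`, C1 carries a methoxy group and is double-bonded to the methylene end C4. A chain of a methylene group, an oxygen atom and a second methylene group links C1 to C7. C7 is double-bonded to C8, C8 is singly bonded to C2, and C2 is double-bonded to the methylene end C6. C6-C4 forms and C7-C1 forms. C2-C8 rises to a double bond. C6-C2 drops to a single bond, C8-C7 drops to a single bond, and C4-C1 drops to a single bond. The drawn product has a six-membered ring fused to a five-membered ring that holds the oxygen atom.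

The step drawn here, read from left to right, is an intramolecular Diels-Alder reaction.

The forecaster reasoned that the pairing was poor, with no activating group on the diene and a dienophile made electron-rich by its methoxy group. The tether should remove much of the cost of bringing the two ends together, and its three atoms should be long enough to let them reach each other. The forecaster argued that a trans ring fusion would demand a stretched geometry. The forecaster reasoned that trading two pi bonds for two sigma bonds would release much energy, and it thought the trans-fused bicycle and the new quaternary centre would trim that gain.

Now the numbers. Unless something else is named, an energy here is an electronic energy at ωB97M-V/def2-TZVP on geometries from B3LYP-D3(BJ)/def2-SVP in the gas phase and a barrier is counted from the reactant at its lowest located minimum. For the bare electronic energy, the calculation gives a 29.4 kcal/mol barrier at ωB97M-V/def2-TZVP//B3LYP-D3(BJ)/def2-SVP in the gas phase, in electronic energy, above the reactant at its lowest located minimum. The blind forecast of 29.0 kcal/mol for the barrier in electronic energy above the reactant at its lowest located minimum at ωB97M-V/def2-TZVP//B3LYP-D3(BJ)/def2-SVP in the gas phase lies 0.4 kcal/mol under the calculated value and counts as a hit.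

The kind of energy comes next. Zero-point energy yields a 30.0 kcal/mol barrier at ωB97M-V/def2-TZVP//B3LYP-D3(BJ)/def2-SVP in the gas phase, in electronic energy with zero-point energy, above the reactant at its lowest located minimum. Enthalpy brings a 28.7 kcal/mol barrier at ωB97M-V/def2-TZVP//B3LYP-D3(BJ)/def2-SVP in the gas phase, in enthalpy, above the reactant at its lowest located minimum. Free energy brings a 33.3 kcal/mol barrier at ωB97M-V/def2-TZVP//B3LYP-D3(BJ)/def2-SVP in the gas phase, in free energy (harmonic, 1 atm), above the reactant at its lowest located minimum. The treatment of the low modes yields a 32.1 kcal/mol barrier at ωB97M-V/def2-TZVP//B3LYP-D3(BJ)/def2-SVP in the gas phase, in free energy (low modes after Grimme, 1 atm), above the reactant at its lowest located minimum. The standard state of a free energy for a dissolved species is the reference concentration to which that energy refers. At a molar reference, the harmonic free energy comes to a 33.3 kcal/mol barrier at ωB97M-V/def2-TZVP//B3LYP-D3(BJ)/def2-SVP in the gas phase, in free energy (harmonic, 1 M), above the reactant at its lowest located minimum, and the low-mode treatment comes to a 32.1 kcal/mol barrier at ωB97M-V/def2-TZVP//B3LYP-D3(BJ)/def2-SVP in the gas phase, in free energy (low modes after Grimme, 1 M), above the reactant at its lowest located minimum.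

The level of theory is the last thing to vary. On the geometries optimised at B3LYP-D3(BJ)/def2-SVP, the saddle point's and those of the minima on both sides, the barrier in electronic energy above the reactant at its lowest located minimum in the gas phase comes to 24.2 kcal/mol at B3LYP-D3(BJ)/def2-SVP, 27.3 kcal/mol at B3LYP-D3(BJ)/def2-TZVP, 28.1 kcal/mol at ωB97X-D/def2-SVP, 31.1 kcal/mol at ωB97X-D/def2-TZVP and 29.4 kcal/mol at ωB97M-V/def2-TZVP. For the basis set alone, set against B3LYP-D3(BJ)/def2-SVP, B3LYP-D3(BJ)/def2-TZVP//B3LYP-D3(BJ)/def2-SVP raises the barrier, counted from the reactant at its lowest located minimum, by 3.1 kcal/mol; both barriers are in electronic energy in the gas phase. For the functional alone, set against B3LYP-D3(BJ)/def2-SVP, ωB97X-D/def2-SVP//B3LYP-D3(BJ)/def2-SVP raises the barrier, counted from the reactant at its lowest located minimum, by 3.9 kcal/mol; both barriers are in electronic energy in the gas phase. For both changes at once, set against B3LYP-D3(BJ)/def2-SVP, ωB97X-D/def2-TZVP//B3LYP-D3(BJ)/def2-SVP raises the barrier, counted from the reactant at its lowest located minimum, by 6.9 kcal/mol; both barriers are in electronic energy in the gas phase.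

That leaves the far end of the step. The blind forecast of -32.0 kcal/mol for the reaction energy in electronic energy between the reactant and the product, each at its lowest located minimum at ωB97M-V/def2-TZVP//B3LYP-D3(BJ)/def2-SVP in the gas phase lies 1.2 kcal/mol under the calculated value and counts as a hit. The calculation reaches a -30.8 kcal/mol reaction energy at ωB97M-V/def2-TZVP//B3LYP-D3(BJ)/def2-SVP in the gas phase, in electronic energy, between the reactant and the product, each at its lowest located minimum. The path itself has a -35.2 kcal/mol reaction energy at ωB97M-V/def2-TZVP//B3LYP-D3(BJ)/def2-SVP in the gas phase, in electronic energy, between the minima at the two ends of the path. The step also shows a -31.6 kcal/mol reaction energy at B3LYP-D3(BJ)/def2-SVP in the gas phase, in electronic energy, between the minima at the two ends of the path.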